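Two bonds have to form and one has to break in `[CH:4]#[CH:1].C1CC([S:7][OH:6])C1>>C1CC([S@:7]([CH:1]=[CH2:4])=[O:6])C1`: C4-H6 and C1-S7 form, and O6-H6 breaks. As drawn, from left to right, this step is a syn addition of a sulfenic acid to an alkyne over five centres, giving the vinyl sulfoxide. Partner A is `[CH:4]#[CH:1]`, which bears C1 and C4, and partner B is `[OH:6][S:7]C1CCC1`, which bears H6, O6 and S7.

Partner B carries a four-membered carbon ring. That ring stands on S7, which also bears O6, and H6 sits on O6. In partner A, C1 and C4 are joined by a triple bond and each bears one hydrogen, so the two carbons differ only in what they receive. The drawn product shows a different arrangement around these atoms. S7 now bears the ring, O6 and C1, and the drawing joins O6 to S7 by a double bond. H6 has moved to C4, and C1 and C4 are joined by a double bond. The atoms S7, O6, H6, C4 and C1 therefore all change their bonding.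

Several questions are open. Does an intermediate lie between the two ends of the path, or do all of these changes belong to a single event? How far has each bond come at the saddle point? Which partner gives electrons to the other? How high is the barrier, and where does the step end?

On the first question, along the path the bonds change in one stage. The saddle point has 1.50 Å for C4-H6 and 2.35 Å for C1-S7 and 1.13 Å for O6-H6 at the transition state. For comparison, the path holds O6-H6 at 0.98 Å at the reactant end of the path, along with C4-H6 at 1.10 Å at the product end of the path and C1-S7 at 1.81 Å.

Bond orders give the progress of each change. Charges are IAO charges and bond orders are Wiberg bond orders in the IAO basis, at B3LYP-D3(BJ)/def2-SVP. The saddle point shows a bond order of 0.32 for C4-H6 at the transition state and a bond order of 0.56 for O6-H6. The two bonds to H6 invite a direct comparison: at the transition state, O6-H6 and C4-H6 are about equally far along. For the sulfur end of the new framework, C1-S7 has made 45% of its change in bond order at the transition state. On average the three forming and breaking bonds stand at 37% of their change in bond order, and the saddle point is early.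

The direction of electron flow comes next. The frontier orbitals offer two pairings, and the gap from the HOMO of partner A to the LUMO of partner B at B3LYP-D3(BJ)/def2-SVP, 7.8 eV, is larger than the gap from the HOMO of partner B to the LUMO of partner A at B3LYP-D3(BJ)/def2-SVP, 7.0 eV. At the saddle point, partner B has given up 0.19 e of charge at the transition state, and partner A has taken up 0.19 e of charge at the transition state. The carbon that receives H6 appears as C4 with a charge of -0.20 e at the reactant end of the path and as C4 with a charge of -0.34 e at the transition state. The sulfur centre appears as S7 with a charge of 0.31 e at the reactant end of the path and as S7 with a charge of 0.60 e at the transition state.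

The energies remain. The setting, unless another is named: electronic energy, ωB97M-V/def2-TZVP//B3LYP-D3(BJ)/def2-SVP, the gas phase, with a barrier measured from the complex of the two partners. The calculation gives a barrier of 18.3 kcal/mol above the complex of the two partners, in electronic energy at ωB97M-V/def2-TZVP//B3LYP-D3(BJ)/def2-SVP in the gas phase. The step closes with a reaction energy that comes to -27.9 kcal/mol between the minima at the two ends of the path, in electronic energy at ωB97M-V/def2-TZVP//B3LYP-D3(BJ)/def2-SVP in the gas phase.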